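The bonds to be made and broken, named by their atom labels, come straight off the drawing: `C[C:4](=[CH2:5])[C:9](C)=[CH2:1].C1CC1[C:3](C1CC1)=[S:6]>>C[C:4]1=[C:9](C)[CH2:1][S:6][C:3](C2CC2)(C2CC2)[CH2:5]1`. The step drawn here, read from left to right, is a hetero-Diels-Alder reaction of a diene with a thiocarbonyl compound. The diene `[CH2:5]=[C:4](C)[C:9](=[CH2:1])C` is a chain of four carbons, C5, C4, C9 and C1, drawn with double bonds C5-C4 and C9-C1. C5 and C1 are methylene ends, and the inner carbons C4 and C9 each carry a methyl group. The thiocarbonyl compound `[S:6]=[C:3](C1CC1)C1CC1` has the double bond C3-S6, and C3 carries two cyclopropyl groups. C5-C3 forms, joining one methylene end to the carbon of the thiocarbonyl group. C1-S6 forms, joining the other methylene end to sulfur. C3-S6 drops to a single bond. C5-C4 and C9-C1 each drop to a single bond, and C4-C9 rises to a double bond. New in the product `C[C:9]1=[C:4](C)[CH2:5][C:3](C2CC2)(C2CC2)[S:6][CH2:1]1` is a six-membered ring of five carbons and one sulfur, where C3 now bears S6, C5 and the two cyclopropyl groups, and S6 bears C3 and C1. Both barriers count from the separated molecules, at B3LYP-D3(BJ)/def2-SVP in the gas phase, with geometries and harmonic frequencies of that level; in this class two molecules meet at the saddle point. The zero-point energy is the vibrational energy left at absolute zero; the saddle point's share less the starting point's is added to the electronic barrier. In electronic energy the barrier is 8.9 kcal/mol, with zero-point energy 9.9 kcal/mol: this step's correction comes to +1.0 kcal/mol. Among 148 steps of this class the correction runs from +0.9 kcal/mol to +1.8 kcal/mol in four cases of five, with +1.4 kcal/mol as its median; the step told here lies inside that range. Expect a further step's barrier with zero-point energy to be its electronic barrier plus 1.4 kcal/mol, with a margin of 0.5 kcal/mol, as in at least four of five counted steps of the class. For this step the sum is 10.3 kcal/mol, the computed barrier 9.9 kcal/mol: a gap of 0.4 kcal/mol, inside the margin.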